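Question: how high is the barrier when `[CH2:8]=[N+:4]([O-:2])C(C)(C)C` adds to `[CH:9]#[C:6]CO` to give `CC(C)(C)N1CC(CO)=CO1`, and what does the transition state look like?

The forecaster could see the two drawn reactants, the drawn product and the list of bonds that change. It could see no energy, no length and no bond order. To fix the names, partner A is `[CH2:8]=[N+:4]([O-:2])C(C)(C)C`, which bears O2, N4 and C8, and partner B is `[CH:9]#[C:6]CO`, which bears C6 and C9. As drawn, two bonds form: C8-C6 is a new bond between the methylene carbon and the alkyne carbon that carries the hydroxymethyl group, and O2-C9 is a new bond between the oxygen and the terminal alkyne carbon. The product is a ring of five atoms, with the tert-butyl group on N4. In the drawn structures C8-N4 drops to a single bond, and the triple bond C6-C9 is left as the double bond of the ring.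

The forecaster reasoned that C8 bears no substituent, and mistook it for the nucleophilic end of its molecule, which in a nitrone is the oxygen. It thought that joining this carbon to the substituted alkyne carbon would, on that premise, be the electronically poorer of the two orientations, and that the hydroxymethyl group would then stand near the forming bond. The forecaster concluded that the barrier should come out somewhat raised, and that the cost of bringing two molecules together would add to it in free energy. The tert-butyl group was expected to matter little. From the same mistaken premise, the forecaster argued that attack through C8 should leave the carbon-carbon contact the shorter of the two, with the oxygen-carbon contact expected to be slightly longer. It reasoned that a strongly exergonic ring closure should have a transition state like two associated reactants, so an early one was expected.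

Now the geometry of the saddle point, where the reacting atoms form a ring of five atoms. The optimised structure has a C8-C6 distance of 2.17 Å at the transition state. The forecast of 2.20 Å for C8-C6 is 0.03 Å longer than the calculated value and counts as a hit. The other contact comes out as an O2-C9 distance of 2.09 Å. On this second length, the forecast of 2.32 Å for O2-C9 is 0.23 Å longer than the calculated value. The guess that the carbon-carbon contact would be the shorter of the two does not hold.

The next thing to ask is how far the bonding has changed at that point, and for this charges are IAO charges and bond orders are Wiberg bond orders in the IAO basis, at B3LYP-D3(BJ)/def2-SVP. The calculation finds that the bond order of C8-C6 at the transition state, 0.35, and that of O2-C9, 0.34, are about the same. Of the bonds inside the two molecules, the saddle point shows a bond order of 1.40 for C8-N4 at the transition state and a bond order of 2.46 for C6-C9. On average the two forming bonds stand at 32% of their change in bond order. As to the position of the saddle point, the blind forecast that the transition state would be early holds: the saddle point is early.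

What remains is the height. For the energies, the level is ωB97M-V/def2-TZVP//B3LYP-D3(BJ)/def2-SVP in the gas phase and the energies are given in free energy (harmonic, 1 atm), unless something else is named; a barrier is counted from the separated molecules. Bending the two molecules into shape has its price: the electronic distortion energy of partner A at B3LYP-D3(BJ)/def2-SVP in the gas phase, 11.5 kcal/mol, is larger than that of partner B, 9.8 kcal/mol. Set against this is an electronic interaction energy of -13.5 kcal/mol between the two distorted partners at the transition state at B3LYP-D3(BJ)/def2-SVP in the gas phase. In the calculation the ring closure has a -34.2 kcal/mol reaction energy in free energy (harmonic, 1 atm) between the separate, relaxed molecules of the two sides at ωB97M-V/def2-TZVP//B3LYP-D3(BJ)/def2-SVP in the gas phase. The climb to the saddle point comes out as a 26.0 kcal/mol barrier in free energy (harmonic, 1 atm) above the separated molecules at ωB97M-V/def2-TZVP//B3LYP-D3(BJ)/def2-SVP in the gas phase. The blind forecast of 28.0 kcal/mol for the barrier in free energy (harmonic, 1 atm) above the separated molecules at ωB97M-V/def2-TZVP//B3LYP-D3(BJ)/def2-SVP in the gas phase lies 2.0 kcal/mol over the calculated value and counts as a hit.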